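`CCC[C:7](=[O:6])[CH2:8][Si:9](C)(C)C`

Note to self: start at the reacting atoms, as drawn. C7 is a carbonyl carbon. It carries a propyl chain, the double-bonded O6 and C8, and it has no hydrogen. C8 is a methylene carbon standing between C7 and Si9, with two hydrogens on it. Si9 is the silicon of a trimethylsilyl group: three methyl groups sit on it, and its fourth bond goes to C8. O6 has one neighbour, C7. The reactant is therefore a ketone with a propyl chain on one side of the carbonyl and a trimethylsilylmethyl arm on the other. The step, with labels on the reacting atoms: `CCC[C:7](=[O:6])[CH2:8][Si:9](C)(C)C>>CCC[C:7]([O:6][Si:9](C)(C)C)=[CH2:8]`

As drawn, from left to right, this step is a 1,3-shift of a silyl group from carbon to oxygen.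

Now the account, bond by bond. Si9-O6 forms. Si9-C8 breaks. C8-C7 rises to a double bond, and C7-O6 drops to a single bond. That makes one bond formed and one broken, while the other two keep their atoms and change only in order. One molecule goes in and one comes out, and the two are isomers.

Reading the product atom by atom: O6 now has two neighbours, C7 and Si9. C7 still carries the propyl chain, now with a single bond to O6 and a double bond to C8. C8 has become a methylene end, still with its two hydrogens, and silicon is gone from it. Si9 keeps all three methyl groups and has O6 as its fourth neighbour. The product is a silyl enol ether.

What stays put, as drawn: the propyl chain passes through untouched, the three methyl groups stay on silicon, and no hydrogen moves. Neither side has a formal charge on any atom. The whole change sits in the four atoms O6, C7, C8 and Si9, with the trimethylsilyl group being the part that travels from carbon to oxygen.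

Energies are electronic, at B3LYP-D3(BJ)/def2-SVP in the gas phase, counted from the minimum at the reactant end of the path; how far a bond has come means the share made of its change in Wiberg bond order between the path's two ends. 34.2 kcal/mol is the barrier, -7.2 kcal/mol the reaction energy. The saddle point in numbers: Si9-O6 1.98 Å (bond order 0.41) and Si9-C8 2.30 Å (bond order 0.36). The 136 steps of its class, computed alike, have a median of 54% for how far the two forming and breaking bonds have come at the saddle point, and eight of ten lie between 52% and 55%; here it is 54% on the mean: this step lies at that median. Up to a reaction energy of -7.9 kcal/mol, their median, these steps make up the more downhill half, with saddle points at a median of 53%; the other half at 54%: within a point of each other: in this class the two halves do not part; this step is of the less downhill half. Its class beside two others computed alike, in the order of their median reaction energies; each gives that median and the median of how far the bonds have come at the saddle points: 177 steps of the kind an epoxidation of an alkene by a peracid (the Prilezhaev reaction): -53.6 kcal/mol, 27%; 153 steps of the kind a hetero-Diels-Alder reaction of a heterodiene with an alkene: -28.7 kcal/mol, 36%; this step's own class, 136 steps: -7.9 kcal/mol, 54%. In this step's class the bonds have come within 2 points of the class's median in eight of ten or more of the steps: so much to allow for on a next step of the class.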